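`C[Se@@:2]([CH2:7][C:1](c1ccncc1)=[CH2:6])=[O:8]>>C[Se:2][O:8][CH2:6][C:1](c1ccncc1)=[CH2:7]`

`CC(C)(C)O[C:1](=[CH2:6])[CH2:7][Se@@:2](C)=[O:8]>>CC(C)(C)O[C:1]([CH2:6][O:8][Se:2]C)=[CH2:7]`

The two reactions shown share their class: either one, taken from left to right as drawn, is a [2,3]-sigmatropic rearrangement of an allylic sulfoxide or selenoxide (the Mislow-Evans type).

The single change between the two structures is the group on C1: the 4-pyridyl member carries a pyridine ring joined through the carbon opposite the ring nitrogen, and the tert-butoxy member carries a tert-butyl group joined through an oxygen atom. On the left-hand side of each reaction stands an allylic selenoxide. Its Se2 bears a methyl group, a doubly bonded O8 and C7; C7 is joined to C1, and C1 is doubly bonded to the terminal methylene carbon C6. On the right-hand side, O8 links Se2 to C6, and C7 is the terminal methylene carbon on C1. Both reactions share these changes: C6-O8 forms and C7-Se2 breaks. C1-C7 rises to a double bond, C6-C1 drops to a single bond, and Se2-O8 drops to a single bond. The changed group stands on C1 on each side, and C1 is itself an atom whose bonds change, being part of C6-C1 and C1-C7. C6 and C7, which hold the new bond and the lost bond, are its neighbours.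

The same structures, those optimised in the gas phase, are used in both media; for both members the reaction energy is taken between the reactant and the product, each at its lowest located minimum, right-hand side less left-hand side; reaction energies are ranked with their signs, the more negative being the lower, and not ranked at 1.0 kcal/mol or less apart; only the medium changes; the reaction energies stay electronic and at B3LYP-D3(BJ)/def2-SVP.

The 4-pyridyl member has a reaction energy of -18.1 kcal/mol in the gas phase, the tert-butoxy member one of -16.8 kcal/mol; the 4-pyridyl member's reaction energy is the lower of the two, by 1.3 kcal/mol.

In a conductor-like polarizable continuum model of acetonitrile the reaction energy of the 4-pyridyl member is -13.3 kcal/mol and that of the tert-butoxy member -12.1 kcal/mol: a difference of 1.2 kcal/mol, and the 4-pyridyl member lies lower.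

Subtracting the 4-pyridyl member's reaction energy from the tert-butoxy member's gives the energy of a formal exchange: the tert-butoxy member's reaction forwards, the 4-pyridyl member's backwards.

Between the gas phase and the conductor-like model of acetonitrile the shifts in reaction energy are +4.8 kcal/mol for the 4-pyridyl member, +4.7 kcal/mol for the tert-butoxy member; with its sign, the difference is +1.3 kcal/mol before and +1.2 kcal/mol after the change, 0.1 kcal/mol apart.

In this class, where 66 pairs of 59 reactions are counted, the median sizes are 4.7 kcal/mol for the shift of a reaction energy and 0.5 kcal/mol for the change of a difference; in eight pairs out of ten the change stays at 1.0 kcal/mol or less; 39 pairs can be ranked in the gas phase, and in the conductor-like model of acetonitrile the ranking is unchanged in 26, reversed in none and lost, as too close, in 13; this pair is one of the pairs counted for the class.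

If a pair is a new one of this class, carry the difference in the gas phase over unchanged; eight times out of ten the difference in the conductor-like model of acetonitrile lies within 1.0 kcal/mol of that; in 26 of the 39 ranked pairs the lower member stays the same; one reaction energy alone shifts by 4.7 kcal/mol in the median, at least double the 0.5 kcal/mol of a difference; whether the continuum model is right in itself, these counts do not say.

This pair: a change of 0.1 kcal/mol in the difference, within the 1.0 kcal/mol that covers eight pairs in ten; the 4-pyridyl member stays the lower member, in the gas phase and in the conductor-like model of acetonitrile.

How often such an estimate holds was counted on some computed cases of the class; for further cases it may hold less often.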